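How high is the barrier when this acetate gives off acetic acid, and how stretched are the changing bonds at the saddle point?

Let us begin with what the forecaster could see, and what it could not. It saw the structures, the bonds that change, the level, the medium and the question; it saw no number from the calculation. Here are those structures: `O=c1[nH]c(c(C)cn1[C@H]1[C@@H:5](F)[C@@H:8]([C@H](O1)C(=O)OC)[O:4][C:6](C)=[O:1])=O>>O1[C@H]([C:5](=[CH:8][C@H]1C(=O)OC)F)n1cc(c([nH]c1=O)=O)C.[OH:1][C:6](=[O:4])C`.

This is a loss of acetic acid from an acetate.

Read the drawing slowly. The reactant has a five-membered ring that holds one oxygen. C8 carries the acetate through O4, and the neighbouring C5 carries fluorine and H5. The carbonyl of the acetate is C6 with O1. Between the two sides, O1-H5 forms, C8-O4 and C5-H5 break, and C5-C8 becomes a double bond. Inside the acetate, C6-O1 becomes single and O4-C6 becomes a double bond.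

Now the forecaster's reasoning. The forecaster pictured O1 taking H5 from C5 in one concerted event. It reasoned that cleavage of C8-O4 would run ahead of the proton transfer, with partial positive charge on C8. The forecaster argued that C8 would bear that charge poorly because the fluorine and the next ring carbon would withdraw electrons, and that this should raise the barrier. It assumed that the fluorine would make H5 somewhat more acidic, and that the ring would hold the hydrogen and the acetate close together on one face. Those two points should give back part of the increase. Overall it judged that the barrier should lie above that of a simple secondary acetate.

For the geometry, the forecaster expected a stretched C8-O4 bond since ionization-like cleavage would lead. It reasoned that the acidity of H5 and the poor cation stability at C8 should limit that stretch, and that they should push proton transfer further than in an unactivated acetate. C5-H5 should then be clearly elongated, with the hydrogen partly handed to O1.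

Behind both energies and geometries stands OrbMol v2 (a neural network potential). The potential imitates ωB97M-V with def2-TZVPD. A small network trained on like steps at the potential's target DFT level corrected each electronic energy. The zero is the reactant-side minimum, in gas-phase free energy (298 K and 1 atm, Grimme's treatment of low modes).

So, the height of the step. The calculation returns an activation barrier of 45.1 kcal/mol. The blind forecast of 49.0 kcal/mol for the barrier lies 3.9 kcal/mol over the calculated value. The step as a whole comes with an energy change of 6.3 kcal/mol from one end of the path to the other, with the products still together as one complex. One initial conformer stands behind the barrier.

Next, the bonds. The Wiberg bond orders come from GFN2-xTB. Inside the acetate the optimised structure shows C6-O1 with a bond order of 1.38 in the transition state and O4-C6 with a bond order of 1.50. The ring bond carries C5-C8 with a bond order of 1.34. The hydrogen's new partner shows O1-H5 with a bond order of 0.45. Its distance is given by an O1-H5 distance of 1.23 Å in the transition state, against an O1-H5 distance of 0.97 Å at the end of the path.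

Turn to the leaving oxygen, which shows C8-O4 with a bond order of 0.33 at the saddle point. In the computed structures we meet a C8-O4 distance of 1.44 Å in the path's first minimum and a C8-O4 distance of 1.99 Å at the saddle point. The forecast of 2.10 Å for C8-O4 is 0.11 Å longer than the calculated value.

On the carbon side of the hydrogen there is C5-H5 with a bond order of 0.38. This bond has a C5-H5 distance of 1.09 Å at the reactant end and a C5-H5 distance of 1.37 Å in the transition structure. The forecast of 1.32 Å for C5-H5 is 0.05 Å shorter than the calculated value. The thermal terms were taken from the uncorrected potential.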